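`COc1ccccc1[C:9]#[N+:1][C-:2](C)[CH:3]=[CH2:7]`

Student: If the group on C9 changes from 4-cyanophenyl to 2-methoxyphenyl, what does that do to the barrier of the ring closure?

Tutor: Let us begin with the drawn step, taking the 2-methoxyphenyl member: `COc1ccccc1[C:9]#[N+:1][C-:2](C)[CH:3]=[CH2:7]>>COc1ccccc1[C:9]1=[N:1][C:2](C)=[CH:3][CH2:7]1`. Read it from left to right. C9 is triply bonded to N1, and N1 carries a positive formal charge. C2 carries a negative formal charge, and it also bears a methyl group and the alkene unit made of C3 and C7. C7 is the methylene end of that unit, and in this step C9-C7 forms. C9, N1, C2, C3 and C7 then make up a ring, and the product has no formal charges. In the same step, N1-C9 drops to a double bond, C2-C3 rises to a double bond and C3-C7 drops to a single bond.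

Now the partner: `C[C-:2]([CH:3]=[CH2:7])[N+:1]#[C:9]c1ccc(C#N)cc1>>C[C:2]1=[CH:3][CH2:7][C:9](c2ccc(C#N)cc2)=[N:1]1`. The reacting atoms play the same roles here. The one change is the aryl group on C9. It is bonded directly to an atom that gains a bond in this step. In one member a methoxy group stands on the ring carbon next to the point of attachment, and in the other a cyano group stands across the ring from that point.

That leaves three questions open. How high is each barrier? What do the two atoms of the new bond look like at the transition state? Where does each step end?

Energies come in here, and unless something else is named, barriers are counted from the reactant at its lowest located minimum and given in electronic energy, in the gas phase, at ωB97M-V/def2-TZVP//B3LYP-D3(BJ)/def2-SVP. In the calculation, going from the 4-cyanophenyl member to the 2-methoxyphenyl member raises the barrier in electronic energy above the reactant at its lowest located minimum at ωB97M-V/def2-TZVP//B3LYP-D3(BJ)/def2-SVP in the gas phase by 1.8 kcal/mol, from 9.1 kcal/mol to 10.9 kcal/mol.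

Let us turn to the two transition states. For what comes next, the bond orders are of Wiberg's kind, in the IAO basis and the charges are IAO charges, at B3LYP-D3(BJ)/def2-SVP. As for the position along the path, the transition state is early in both members.

The aryl group stands on C9, one end of the new bond, and C7 is the other end. What charge sits on each of these atoms in the two members? The two members are about the same in the charge on C9 and the charge on C7, all at the transition state.

Then comes the end of the path, where each member has reached its ring. The reaction energy in electronic energy between the reactant and the product, each at its lowest located minimum at ωB97M-V/def2-TZVP//B3LYP-D3(BJ)/def2-SVP in the gas phase for the 2-methoxyphenyl member, -51.4 kcal/mol, is higher than that for the 4-cyanophenyl member, -53.2 kcal/mol.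

One last check remains: what does B3LYP-D3(BJ)/def2-SVP give for the two barriers? The barrier in electronic energy above the reactant at its lowest located minimum at B3LYP-D3(BJ)/def2-SVP in the gas phase for the 2-methoxyphenyl member, 13.3 kcal/mol, is higher than that for the 4-cyanophenyl member, 11.6 kcal/mol.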